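How do I read this reaction of a phenyl-substituted pyrone with a bromoalkyne, bond by bond, and what becomes of its barrier?

Start with the structures as drawn, and with what sits on the atoms that react: `O=c1o[cH:7][c:5](-c2ccccc2)[cH:3][cH:4]1.Br[C:9]#[CH:8]>>O=C1O[C@@H:7]2[C:5](c3ccccc3)=[CH:3][C@H:4]1[C:9](Br)=[CH:8]2`.

The step drawn here, read from left to right, is a Diels-Alder reaction of a 2-pyrone with an alkyne.

The pyrone is a six-membered ring of five carbons and one oxygen. The ring oxygen stands between the carbonyl carbon and C7, and the carbonyl carbon is bonded to C4. The four-carbon stretch C4, C3, C5, C7 therefore has a neighbour from the ester group at each end: the carbonyl carbon at C4, the ring oxygen at C7. C4, C3 and C7 each bear one hydrogen, and C5, next to C7, bears the phenyl group. As drawn, the ring has double bonds at C4-C3 and C5-C7, with the single bond C3-C5 between them. In the alkyne, C9 bears bromine, C8 bears hydrogen, and a triple bond joins the two.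

Two bonds form between the molecules: C4-C9 and C7-C8. The bromine-bearing C9 thus attaches to the carbon beside the carbonyl carbon, and the hydrogen-bearing C8 to the carbon beside the ring oxygen. Within the pyrone, C4-C3 drops to a single bond, C5-C7 drops to a single bond, and C3-C5 rises to a double bond. C9-C8 drops from a triple to a double bond.

The product is bridged: a new six-membered carbon ring runs through C4, C3, C5, C7, C8 and C9, and the ester group spans C4 and C7. The phenyl group now stands on the double bond C3-C5, and bromine on the double bond C9-C8.

B3LYP-D3(BJ)/def2-SVP, gas phase, for energies, geometries and harmonic frequencies alike; in this class two molecules meet at the saddle point, and both barriers count from the separated molecules. Added here is the change in zero-point energy, the energy that a molecule's vibrations keep even at absolute zero. This reaction's barrier: 17.9 kcal/mol in electronic energy, 18.5 kcal/mol with zero-point energy; the correction is +0.6 kcal/mol. 157 reactions of the class are counted: their median correction is +0.7 kcal/mol, and four of five run from +0.5 kcal/mol to +1.0 kcal/mol. For a further reaction of the class: its electronic barrier plus 0.7 kcal/mol, margin 0.3 kcal/mol: enough in at least four of five counted reactions. For this reaction the sum is 18.6 kcal/mol, the computed barrier 18.5 kcal/mol: a gap of 0.1 kcal/mol, inside the margin.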